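Trust nothing yet but the drawing: `COc1ccc(-c2cc[c:3](-[c:1]3[n:7][o:8][c:5](=O)[o:9]3)cn2)cc1>>COc1ccc(-c2cc[c:3]([N:7]=[C:1]=[O:9])cn2)cc1.O=[C:5]=[O:8]`. C1 carries a pyridine ring through C3, and that same pyridine ring also bears a methoxyphenyl group. The other ring is five-membered and holds two carbons, two oxygens and one nitrogen. C1 has N7 and O9 as neighbours, N7 is bonded to O8, and both O8 and O9 are bonded to C5, which also carries a carbonyl oxygen. Which bonds must go? Comparing the two sides, C3-N7 forms, while C3-C1, N7-O8 and C5-O9 break. C5 leaves with O8 and its carbonyl oxygen as carbon dioxide.

As drawn, from left to right, this step is a loss of carbon dioxide from a dioxazolone to an isocyanate (the Lossen type).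

The forecaster argued that the pyridine ring should migrate without special ease, since its ring nitrogen would pull density from the bridging carbon. It reasoned that the departing carbon dioxide should supply a strong driving force. The forecaster reasoned that the weak N7-O8 bond would stretch first, with C3 starting to bridge from C1 to N7 in concert. It reasoned that C5-O9 should break only once the nitrogen was satisfied, so C3-N7 would change before C5-O9. The forecaster expected the transition state to sit midway, with N7-O8 partly cleaved and C3 partly bridging. It expected the descent to run in two stages, migration and then loss of carbon dioxide.

Counted from where, and how? Barriers are counted from the minimum at the reactant end of the path; unless something else is named they are given in electronic energy, in the gas phase, at B3LYP-D3(BJ)/def2-SVP. Bond orders are Wiberg bond orders in the IAO basis.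

How do C3-N7 and C5-O9 stand on the climb? 26% into the stretch of the path in which the bonds change, the electronic energy at B3LYP-D3(BJ)/def2-SVP in the gas phase stands at 38.4 kcal/mol above the minimum at the reactant end of the path; C3-N7 is 2.22 Å long (bond order 0.09), C3-C1 is 1.50 Å long (0.92), N7-O8 is 1.81 Å long (0.55), C5-O9 is 1.92 Å long (0.38). The blind forecast that N7-O8 would stretch first does not hold: at this point C5-O9 is already further broken.

Where, then, is the summit? The transition state lies at 34% of the stretch of the path in which the bonds change. The blind forecast that the transition state would be central holds: judged by how far the bond changes have come at the transition state, 45% on average (under 40% early, over 60% late), the transition state is central; the per cent of the stretch says where it lies on the way, which is another measure. Which has moved further there, C5-O9 or C3-N7? C5-O9 is further along than C3-N7 at the transition state.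

And how high is that summit? With the energies recomputed on the same geometries, the calculation arrives at a barrier in electronic energy above the minimum at the reactant end of the path at ωB97M-V/def2-TZVP//B3LYP-D3(BJ)/def2-SVP in the gas phase that comes to 44.6 kcal/mol. The path's own energies give a barrier in electronic energy above the minimum at the reactant end of the path at B3LYP-D3(BJ)/def2-SVP in the gas phase that comes to 41.2 kcal/mol. The blind forecast of 32.0 kcal/mol for the barrier in electronic energy above the minimum at the reactant end of the path at B3LYP-D3(BJ)/def2-SVP in the gas phase came out 9.2 kcal/mol too low.

Do the bonds change together or one after the other? The blind forecast that C3-N7 would change before C5-O9 along the path does not hold: along the path C3-N7 lags behind C5-O9. C5-O9 is half changed at 20% of the stretch of the path in which the bonds change; C3-N7 is half changed at 59% of that stretch. On the shape of the path, the blind forecast that the path would run in two stages does not hold: along the path the bonds change in one stage.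

How much of C3-C1 remains on the far side of the summit? 97% into the stretch of the path in which the bonds change, the electronic energy at B3LYP-D3(BJ)/def2-SVP in the gas phase stands at 14.7 kcal/mol below the minimum at the reactant end of the path; C3-N7 is 1.44 Å long (bond order 0.93), C3-C1 is 2.03 Å long (0.09), N7-O8 is 2.72 Å long (0.00), C5-O9 is 2.56 Å long (0.01).

At 97% of that stretch the path is not yet at its end: the energy there lies 30.9 kcal/mol above the minimum at the product end of the path. The whole step has a reaction energy of -45.6 kcal/mol in electronic energy between the minima at the two ends of the path at B3LYP-D3(BJ)/def2-SVP in the gas phase.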